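`O=[N+]([O-])c1ccc([N:9]=[N+:6]=[N-:2])cc1.NC(=O)[CH:7]=[CH2:4]`

Which atoms of the aryl azide and of acrylamide join in the step below, and what does each of these atoms carry? N9 carries a benzene ring with a nitro group para to it, C7 carries the amide group and one hydrogen, and C4 is a methylene end with two hydrogens. The step as drawn is `O=[N+]([O-])c1ccc([N:9]=[N+:6]=[N-:2])cc1.NC(=O)[CH:7]=[CH2:4]>>NC(=O)[C@@H:7]1[N:9](c2ccc([N+](=O)[O-])cc2)[N:6]=[N:2][CH2:4]1`. The step drawn here, read from left to right, is a 1,3-dipolar cycloaddition of an azide to an alkene.

On the left stand two molecules. The azide `[N-:2]=[N+:6]=[N:9]c1ccc([N+](=O)[O-])cc1` is a chain of three nitrogens, N9, N6 and N2, joined by two double bonds as drawn, with a formal positive charge on N6 and a formal negative charge on N2; only N9 is bonded to the benzene ring. Acrylamide `[CH2:4]=[CH:7]C(N)=O` has C7 and C4 joined by a double bond. On the right stands one molecule, the triazoline `NC(=O)[C@H:7]1[CH2:4][N:2]=[N:6][N:9]1c1ccc([N+](=O)[O-])cc1`, with a ring of five atoms made up of N9, N6, N2, C4 and C7, in which N6 and N2 are doubly bonded. Two bonds form. N9-C7 is a new bond and joins the aryl-bearing nitrogen to the carbon with the amide group. N2-C4 is a new bond and joins the end nitrogen of the chain to the methylene carbon. N9-N6 drops to a single bond, and C7-C4 drops to a single bond. The formal charges on N6 and N2 are gone in the product. No atom is lost: the product holds every atom of both molecules. C7 has four different groups on it in the product, namely hydrogen, the amide group, N9 and C4, and it is drawn with one defined configuration.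

The energies are electronic, in the gas phase; a reaction energy is the difference between the separate, relaxed molecules of the two sides; both levels are run on one set of geometries, from B3LYP-D3(BJ)/def2-SVP. For this step the calculation gives a reaction energy of -21.6 kcal/mol at B3LYP/def2-SVP and of -29.6 kcal/mol at B3LYP-D3(BJ)/def2-SVP, a shift of -8.0 kcal/mol. Over 636 counted steps of this class, the same change of level shifts the reaction energy by -7.5 kcal/mol in the median, by -9.2 kcal/mol to -6.0 kcal/mol in eight of ten; this step, one of those counted, lies inside that span. For a further step of this class, take 7.5 kcal/mol off the value at B3LYP/def2-SVP, and the result estimates its reaction energy at B3LYP-D3(BJ)/def2-SVP, usually to within 1.7 kcal/mol (how far the span above reaches from its median); it is the shift's spread that the margin measures: how near either level comes to the true value is another matter. This step by the rule: -21.6 kcal/mol less 7.5 kcal/mol comes to -29.1 kcal/mol; the value computed at B3LYP-D3(BJ)/def2-SVP is -29.6 kcal/mol, 0.5 kcal/mol away, inside the margin.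

How often such an estimate holds was counted on some computed cases of the class; for further cases it may hold less often.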